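`N[c:9]1n[c:5](N)[nH:8][c:2]1N`

Amino groups sit on C2, C5 and C9, three of the four reacting atoms, and a hydrogen sits on the fourth, N8, in the step `N[c:9]1n[c:5](N)[nH:8][c:2]1N>>[H]/[N:8]=[C:2](\N)[C@@:9]1(N)N=[C:5]1N`. In this step, as in every member of its class, a carbon-carbon bond forms, an aromatic carbon-nitrogen bond breaks, two aromatic carbon-nitrogen bonds become double bonds, an aromatic carbon-carbon bond becomes a single bond and an aromatic carbon-nitrogen bond becomes a single bond; the members are steps that start from one molecule, all from two public data sets and recomputed here. The sorting looks at the changing bonds and at which of them share an atom, at nothing beyond in the molecule; the members hold up to 9 non-hydrogen atoms. The reactant is a triaminoimidazole, a five-membered ring that runs from N8 through C2 and C9 to an unlabelled nitrogen and on through C5 back to N8. C5 and C9 share that unlabelled nitrogen as a neighbour and have no bond to each other. C5-C9 forms between them, and N8-C5 breaks, which opens the five-membered ring at N8. C2-C9 drops to a single bond, and N8-C2 rises to a double bond. At the saddle point the reacting atoms C2, C5, N8 and C9 form a ring of four atoms. New in the product is a three-membered ring of C5, C9 and the unlabelled nitrogen, with a double bond from that nitrogen to C5. C5 now bears its amino group and this ring double bond, and C9 bears its amino group and C2 outside the ring. C2 is now an amidine carbon, bearing its amino group and the double bond to N8, and N8 is an imine nitrogen that holds its hydrogen. The two barriers told here count from the minimum at the reactant end of the path; in this class one molecule passes through the saddle point; all at B3LYP-D3(BJ)/def2-SVP, geometries and harmonic frequencies too, as an ideal gas at 298.15 K and 1 atm. Three terms lead from the electronic barrier to the free energy of activation: zero-point energy, thermal enthalpy, and minus the temperature times the entropy, each as a change. This step's barrier goes from 76.6 kcal/mol in electronic energy to 73.4 kcal/mol in free energy: by -3.2 kcal/mol. Taken alone the entropy term amounts to -0.2 kcal/mol; with one molecule, translation is kept and rotation nearly so, and what changes is vibration. Four in five of 51 counted steps of the class show a correction from -5.1 kcal/mol to -3.2 kcal/mol, median -4.2 kcal/mol; this step's correction lies at the upper end of that range. The rule to carry over: electronic barrier less 4.2 kcal/mol gives the barrier in free energy, within 1.0 kcal/mol for at least four in five counted steps. Here: 76.6 kcal/mol less 4.2 kcal/mol leaves 72.4 kcal/mol, against 73.4 kcal/mol computed: 1.0 kcal/mol apart, inside the margin.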